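Question: which bonds change when a ketene bearing an ethyl group meets a ketene bearing a chlorine atom, and what barrier does the calculation give for that step?

In the reaction as drawn, `CCC=[C:2]=[O:7].O=[C:4]=[CH:5]Cl>>CC/C=[C:2]1\[O:7][C:4](=O)[C@H:5]1Cl`, the chlorine atom sits directly on C5, and the ethyl group sits on the carbon next to C2.

As drawn, from left to right, this step is a [2+2] cycloaddition of two ketenes to a 4-alkylidene beta-lactone (the diketene type).

The molecule on the left, ethylketene, is a chain: the ethyl group, then a carbon bearing one hydrogen, then C2, then O7. C2 has a double bond to that carbon and a double bond to O7, and it bears no hydrogen. The other molecule, chloroketene, is also a ketene: an unlabelled oxygen has a double bond to C4, and C4 has a double bond to C5. C5 bears one hydrogen and the chlorine atom, and C4 bears no hydrogen.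

The reacting atoms are C2 and O7 of ethylketene and C4 and C5 of chloroketene. Ethylketene reacts at its C2-O7 bond, and chloroketene reacts at its C5-C4 bond. The carbon-carbon double bond of ethylketene stays as drawn, and so does the double bond from C4 to its unlabelled oxygen.

Two bonds form. C5-C2 joins the chlorine-bearing carbon of chloroketene to the central carbon of ethylketene, and C4-O7 joins the central carbon of chloroketene to the oxygen of ethylketene. No bond breaks. C5-C4 drops to a single bond, and C2-O7 drops to a single bond.

The product has a new four-membered ring of C2, O7, C4 and C5. C2 now bears an exocyclic double bond to the carbon with the ethyl group, O7 is the ring oxygen, C4 is the ring carbonyl carbon, and C5 is a stereocentre bearing hydrogen and chlorine.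

In this class two molecules meet at the saddle point; level, geometries and harmonic frequencies: B3LYP-D3(BJ)/def2-SVP; ideal gases, 298.15 K, 1 atm each; barriers count from the separated molecules.

A Gibbs free energy of activation adds to the electronic barrier the changes in zero-point energy, thermal enthalpy and, times minus the temperature, entropy.

This reaction's barrier: 15.9 kcal/mol in electronic energy, 29.0 kcal/mol in free energy; the correction is +13.1 kcal/mol.

By itself the entropy term is +12.5 kcal/mol: two molecules that moved freely are one unit at the saddle point, and that motion is now vibration.

272 reactions counted for the class: a median correction of +14.0 kcal/mol, four in five between +13.1 kcal/mol and +14.9 kcal/mol; here it lies at the lower end of that range.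

For a further reaction of the class: its electronic barrier plus 14.0 kcal/mol, margin 0.9 kcal/mol: enough in at least four of five counted reactions.

15.9 kcal/mol plus 14.0 kcal/mol makes 29.9 kcal/mol; computed: 29.0 kcal/mol; the gap, 0.9 kcal/mol, lies inside the margin.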